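`C/[N:4]=[N+:6](/C)[O-:2].CO[CH:3]=[CH2:9]`

Five atoms make up the ring in which the bonds change: O2, N6 and N4 from `C/[N:4]=[N+:6](/C)[O-:2]`, and C3 and C9 from `[CH2:9]=[CH:3]OC`. These five atoms form the ring of the transition state, and that transition state is exo.

What does each atom bring to the ring? In the first molecule, N6 carries a methyl group and a formal positive charge. It is bonded to O2, which carries a formal negative charge, and joined by a double bond to N4, which bears the second methyl group. In the other molecule, C3 bears the methoxy group and is joined by a double bond to the methylene end, C9.

Which bonds have to change? Comparing the two ends of the reaction answers this from the drawings alone. N4 must end up bonded to C9, and O2 to C3, so two new bonds close the ring of `CO[C@@H:3]1[CH2:9][N:4](C)[N:6](C)[O:2]1`. N4-C9 forms, and O2-C3 forms. N4-N6 drops to a single bond, and C9-C3 drops to a single bond.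

That leaves the questions the drawings cannot settle. How high is the top of the path, where on the path does it stand, and do the two new bonds change together or one after the other? The level is B3LYP-D3(BJ)/def2-SVP in the gas phase and the energies are given in electronic energy, unless something else is named; a barrier is counted from the complex of the two partners. Bond orders are Wiberg bond orders in the IAO basis.

What do the two atom pairs that close the ring look like on the way up? For these pairs, the calculation finds that at 24% of the stretch of the path in which the bonds change the electronic energy at B3LYP-D3(BJ)/def2-SVP in the gas phase is 20.4 kcal/mol above the complex of the two partners, with N4-C9 at 2.29 Å (bond order 0.18), O2-C3 at 2.29 Å (0.14).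

How high is the top? The calculation gives a barrier of 27.0 kcal/mol in electronic energy above the complex of the two partners at B3LYP-D3(BJ)/def2-SVP in the gas phase. Right beside it stands a barrier of 30.2 kcal/mol in electronic energy above the complex of the two partners at ωB97M-V/def2-TZVP//B3LYP-D3(BJ)/def2-SVP in the gas phase.

Where on the path does this saddle point stand? The transition state lies at 47% of the stretch of the path in which the bonds change, and judged by how far the bond changes have come, the transition state is central.

Past the saddle point, the same two atom pairs are the ones to look at, and at 51% of the stretch of the path in which the bonds change the electronic energy at B3LYP-D3(BJ)/def2-SVP in the gas phase is 26.8 kcal/mol above the complex of the two partners, with N4-C9 at 1.96 Å (bond order 0.55), O2-C3 at 2.04 Å (0.41).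

Do the two new bonds change together or one after the other? N4-C9 is half changed at 48% of the stretch of the path in which the bonds change, and O2-C3 is half changed at 58% of that stretch. For the reaction as a whole, the path runs in one stage.

What is there to see at the product end, with the five-membered ring in view? In the calculation, at 97% of the stretch of the path in which the bonds change the electronic energy at B3LYP-D3(BJ)/def2-SVP in the gas phase is 5.4 kcal/mol below the complex of the two partners, with N4-C9 at 1.49 Å (bond order 0.97), O2-C3 at 1.54 Å (0.87).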